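`CC[S:9]C.Fc1ccc([C:2](=[O:8])[O:1][OH:5])cc1`

Look at the groups on the reacting atoms. S9 carries an ethyl group and a methyl group. O5 is the outer oxygen of a peroxide link: it bears H5 and is joined to O1. O1 is bonded to C2, and C2 also holds O8 as a carbonyl oxygen and a benzene ring with a fluorine para to it. Here is the step as drawn: `CC[S:9]C.Fc1ccc([C:2](=[O:8])[O:1][OH:5])cc1>>CC[S@:9](C)=[O:5].Fc1ccc([C:2]([OH:8])=[O:1])cc1`. As drawn, from left to right, this step is an oxidation of a sulfide or thiophene at sulfur by a peracid.

What has to change? Two bonds form, S9-O5 and H5-O8, and two break, O5-H5 and O5-O1. On the drawing, C2-O8 drops to a single bond, and O1-C2 rises to a double bond.

Here is how a blind forecast ran from these structures. The forecaster reasoned that the lone pair on S9 would be readily available. It reasoned that O8 would lower the barrier by accepting the proton. It judged that breaking O5-O1 would be the decisive event. The shift of H5 should be a late response, once O5 became electron rich. The forecaster concluded that O5-O1 would change earlier than O5-H5. It argued that a strongly exothermic step should have an early transition state. It expected one transition state and a path with two stages behind it. The first stage should be the cleavage of O5-O1 with the making of S9-O5, and the second should be the shift of H5 that completes the acid.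

Now you can walk the path itself. What follows is electronic energy at B3LYP-D3(BJ)/def2-SVP in the gas phase wherever nothing else is named, with each barrier counted from the complex of the two partners. The bond orders are of Wiberg's kind, in the IAO basis. Put your eye on S9-O5, H5-O8, O5-H5 and O5-O1 here: at 1% of the stretch of the path in which the bonds change the electronic energy at B3LYP-D3(BJ)/def2-SVP in the gas phase is 8.1 kcal/mol above the complex of the two partners, with S9-O5 at 2.57 Å (bond order 0.09), H5-O8 at 1.80 Å (0.09), O5-H5 at 0.99 Å (0.75), O5-O1 at 1.47 Å (0.90).

Where does the transition state lie? The transition state lies at 37% of the stretch of the path in which the bonds change. The blind forecast that the transition state would be early holds: judged by how far the bond changes have come, the transition state is early. What about S9-O5 and O5-H5 at that place? S9-O5 is further along than O5-H5 at the transition state.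

How high is the barrier you have to cross? The calculation finds a barrier in electronic energy above the complex of the two partners at B3LYP-D3(BJ)/def2-SVP in the gas phase that comes to 13.4 kcal/mol. Next to it stands a barrier in electronic energy above the complex of the two partners at ωB97M-V/def2-TZVP//B3LYP-D3(BJ)/def2-SVP in the gas phase that comes to 19.7 kcal/mol. On the height of the climb, the blind forecast of 14.0 kcal/mol for the barrier in electronic energy above the complex of the two partners at B3LYP-D3(BJ)/def2-SVP in the gas phase came out 0.6 kcal/mol too high, which counts as a hit.

Do the bonds change together or one after the other? O5-O1 is half changed at 41% of the stretch of the path in which the bonds change, and O5-H5 is half changed at 91% of that stretch. As to the sequence, the blind forecast that O5-O1 would change before O5-H5 along the path holds: along the path O5-H5 lags behind O5-O1. Now take the pair of bonds on H5: along the path H5-O8 and O5-H5 change together. The blind forecast that the path would run in two stages does not hold: the path has a single stage.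

Read S9-O5, O5-O1 and the two bonds on H5 once more: at 73% of the stretch of the path in which the bonds change the electronic energy at B3LYP-D3(BJ)/def2-SVP in the gas phase is 5.0 kcal/mol above the complex of the two partners, with S9-O5 at 1.80 Å (bond order 0.83), H5-O8 at 1.60 Å (0.21), O5-H5 at 1.06 Å (0.64), O5-O1 at 2.15 Å (0.15). At 73% of that stretch the path is not yet at its end: the energy there lies 48.6 kcal/mol above the minimum at the product end of the path. The whole path has a reaction energy in electronic energy between the minima at the two ends of the path at B3LYP-D3(BJ)/def2-SVP in the gas phase that comes to -43.6 kcal/mol. A basis as small as def2-SVP describes oxidised sulfur poorly. This step's reaction energy is better taken from ωB97M-V/def2-TZVP, which on the same geometries gives -54.2 kcal/mol.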